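Which bonds have to be made and broken to get from one side to the other in `C1COC([C:4](C2OCCO2)=[O+:1][O-:8])O1.[OH2:5]>>C1COC([C:4](C2OCCO2)([O:1][OH:8])[OH:5])O1`?

The step drawn here, read from left to right, is an addition of the O-H bond of a single water or alcohol molecule across a carbonyl oxide, computed in the gas phase.

Two bonds are new on the product side, C4-O5 and O8-H5, and one is gone, O5-H5. In the same step C4-O1 drops to a single bond. Take the molecules one at a time. On the left stands the carbonyl oxide, a chain of three atoms, C4, O1 and O8: C4 is double-bonded to O1, O1 carries a formal positive charge, and the terminal O8 carries a formal negative charge. C4 bears no hydrogen. Its two other substituents are identical dioxolane rings, five-membered rings of three carbons and two oxygens, each attached to C4 through the ring carbon that stands between its two oxygens. Beside it stands water, in which O5 bears H5 and one other hydrogen. On the right is a single molecule with no formal charges. H5 passes from O5 to O8, and O8 with H5 ends a hydroperoxy group attached to C4 through O1. O5 is a hydroxyl group on C4. C4 has four single bonds: to O1, to O5 and to the two ring carbons.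

Electronic energies in the gas phase are used throughout; only the level of the energy changes: the geometries are those of B3LYP-D3(BJ)/def2-SVP; each reaction energy is taken between the separate, relaxed molecules of the two sides.

From B3LYP-D3(BJ)/def2-SVP to B3LYP-D3(BJ)/def2-TZVP this step's reaction energy goes from -56.8 kcal/mol to -44.8 kcal/mol, a shift of +12.0 kcal/mol.

Over 95 counted steps of this class, the median shift is +8.8 kcal/mol, with eight of ten between +6.6 kcal/mol and +10.3 kcal/mol; this step is among those counted and lies over that span.

With a further step of this class in hand, add 8.8 kcal/mol to the value at B3LYP-D3(BJ)/def2-SVP, and the result estimates its reaction energy at B3LYP-D3(BJ)/def2-TZVP, allowing 2.2 kcal/mol, that span's farthest reach from its median; it is the shift's spread that the margin measures: how near either level comes to the true value is another matter.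

This step by the rule: -56.8 kcal/mol plus 8.8 kcal/mol comes to -48.0 kcal/mol; the calculation at B3LYP-D3(BJ)/def2-TZVP has -44.8 kcal/mol; 3.2 kcal/mol apart, outside the margin. This step's reaction energy is better taken from ωB97M-V/def2-TZVP, which on the same geometries gives -53.7 kcal/mol.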